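`CC(C)[C-:3]([N+:1]#[C:8]C)[C:9](C)=[O:7]>>CC(C)[c:3]1[n:1][c:8](C)[o:7][c:9]1C`

`C[C:8]#[N+:1][C-:3](C)[C:9](C)=[O:7]>>C[c:8]1[n:1][c:3](C)[c:9](C)[o:7]1`

Taken from left to right as drawn, each of the two reactions is a ring closure of a C-acyl nitrile ylide to an oxazole.

What stays the same in the isopropyl member and the methyl member is the frame of reacting atoms. On the left-hand side of each stands an open chain, C8, N1, C3, C9 and O7, with a methyl group on C8, a triple bond from C8 to N1, a positive formal charge on N1, a negative formal charge on C3, and on C9 a methyl group and a double bond to O7. On the right-hand side of each stands a neutral oxazole, a five-membered ring. Its ring atoms are C3, N1, C8, O7 and C9. The new bond on the right-hand side, in both members, is C8-O7, which closes the ring; no bond between two atoms is gone. As drawn, C9-O7 drops to a single bond, C3-C9 rises to a double bond, and C8-N1 goes from a triple to a double bond. The formal charges on N1 and C3 are gone.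

The one group that is changed sits on C3: an isopropyl group in the isopropyl member, a methyl group in the methyl member. On the left-hand side it stands on the carbon with the negative formal charge, and on the right-hand side on the ring carbon between N1 and C9. It therefore stands on an atom of C3-C9, next to N1 and C9. The new bond C8-O7 lies further off, with N1 or C9 between it and C3.

The structures of reactants and products were optimised once, at B3LYP-D3(BJ)/def2-SVP, and both levels use them; neither the kind of energy nor the medium changes: each number is an electronic reaction energy in the gas phase; two reaction energies within 1.0 kcal/mol of each other are too close to call; otherwise the more negative one is named as the lower; for both members the reaction energy is taken between the reactant and the product, each at its lowest located minimum, right-hand side less left-hand side.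

The reaction energies at B3LYP/def2-SVP are -42.6 kcal/mol (the isopropyl member) and -44.1 kcal/mol (the methyl member); the difference comes to 1.5 kcal/mol, and the lower value belongs to the methyl member.

At B3LYP-D3(BJ)/def2-SVP, -41.8 kcal/mol is computed as the reaction energy of the isopropyl member, -44.0 kcal/mol as that of the methyl member; the two differ by 2.2 kcal/mol, with the methyl member the lower.

Run the methyl member's reaction forwards and the isopropyl member's backwards, on paper: the energy of that exchange is the methyl member's reaction energy less the isopropyl member's.

The isopropyl member's reaction energy shifts by +0.8 kcal/mol between B3LYP/def2-SVP and B3LYP-D3(BJ)/def2-SVP; the methyl member's shifts by +0.1 kcal/mol; the difference was -1.5 kcal/mol and becomes -2.2 kcal/mol: a change of 0.7 kcal/mol.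

From 41 reactions of this class 40 pairs were formed and counted: by size, reaction energies shift by 0.6 kcal/mol in the median and differences change by 0.5 kcal/mol; eight in ten differences change by no more than 0.7 kcal/mol; for the 26 pairs that can be ranked at B3LYP/def2-SVP, the ranking at B3LYP-D3(BJ)/def2-SVP is the same in 25, reversed in none and too close to call in 1; this pair is one of the pairs counted for the class.

Given a further pair from this class, estimate the difference at B3LYP-D3(BJ)/def2-SVP by the one at B3LYP/def2-SVP; eight times out of ten the two lie within 0.7 kcal/mol; the ranking is kept in 25 of 26 ranked pairs; one reaction energy alone shifts by 0.6 kcal/mol in the median, more than the 0.5 kcal/mol of a difference but short of double; the counts compare one setting with the other and give no verdict on either level.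

For this pair the rule is off by 0.7 kcal/mol, a miss within the 0.7 kcal/mol that covers eight pairs in ten; and the methyl member keeps the lower reaction energy from B3LYP/def2-SVP to B3LYP-D3(BJ)/def2-SVP.

How often such an estimate holds was counted on some computed cases of the class; for further cases it may hold less often.

On the same geometries the more reliable ωB97M-V/def2-TZVP gives reaction energies of -50.8 kcal/mol for the isopropyl member and -52.3 kcal/mol for the methyl member.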